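Start with what sits on the reacting atoms in `N#Cc1ccc([N:7]=[N+:2]=[N-:1])cc1.O=[N+]([O-])[CH:8]=[CH2:3]>>N#Cc1ccc([N:7]2[N:2]=[N:1][CH2:3][C@@H:8]2[N+](=O)[O-])cc1`. The step drawn here, read from left to right, is a 1,3-dipolar cycloaddition of an azide to an alkene. The azide `N#Cc1ccc([N:7]=[N+:2]=[N-:1])cc1` carries an aryl ring on N7, with a cyano group para to that nitrogen on the ring. Its chain runs N7, N2, N1, with a formal plus on N2 and a formal minus on N1. The alkene is nitroethene, `[CH2:3]=[CH:8][N+](=O)[O-]`. C8 is the carbon with the nitro group and one hydrogen, and C3 is the methylene end with two hydrogens. New on the product side are two bonds, N7-C8 and N1-C3: the aryl-bearing nitrogen is joined to the nitro-bearing carbon, and the terminal nitrogen to the methylene carbon. No pair of atoms bonded on the left comes apart on the right. N7-N2 drops to a single bond, and C8-C3 drops to a single bond. The product `N#Cc1ccc([N:7]2[N:2]=[N:1][CH2:3][C@@H:8]2[N+](=O)[O-])cc1` holds one new five-membered ring of three nitrogens and two carbons, in the sequence N7, N2, N1, C3, C8, with a double bond between N2 and N1 and no formal charge on either of those two atoms. N7 has three single bonds, to the aryl ring, N2 and C8. The aryl ring and the nitro group stand on adjacent ring atoms. C8 now has four different substituents: N7, C3, the nitro nitrogen and a hydrogen. The product is drawn with one defined configuration at that carbon. C3 is a ring methylene between N1 and C8. By reaction energy is meant the difference between the separate, relaxed molecules of the two sides; one set of geometries, optimised at B3LYP-D3(BJ)/def2-SVP, serves both levels; electronic energies in the gas phase are used throughout. This step's reaction energy is -28.4 kcal/mol at M06-2X/def2-TZVP and -31.7 kcal/mol at ωB97M-V/def2-TZVP: a shift of -3.3 kcal/mol. Among the 636 steps counted for this class, the median shift is -3.4 kcal/mol, with eight of ten between -4.0 kcal/mol and -2.8 kcal/mol; this step is among those counted and lies inside that span. For a further step of this class, its reaction energy at M06-2X/def2-TZVP less 3.4 kcal/mol stands for the one at ωB97M-V/def2-TZVP, with a margin of 0.6 kcal/mol (how far that span reaches from its median); such a margin covers the move from one level to the other and says nothing of the error left at the second. Applied to this step, the rule turns -28.4 kcal/mol into -31.8 kcal/mol (less 3.4 kcal/mol); the calculation at ωB97M-V/def2-TZVP has -31.7 kcal/mol, 0.1 kcal/mol away, inside the margin.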